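How high is the barrier when this small ring splits into two molecules?

Begin with the ring of atoms in which the bonds change, drawn on the left of this reaction: `C[C@@H:3]1[C:5](=O)[NH:6][CH2:1]1>>C[CH:3]=[CH2:1].O=[C:5]=[NH:6]`. The bonds that change in this step: a carbon-carbon bond breaks, a carbon-nitrogen bond breaks, a carbon-carbon single bond becomes a double bond and a carbon-nitrogen single bond becomes a double bond; the members of its class, steps that start from one molecule, drawn from two public data sets and recomputed here, share this pattern. For the class it counts which bonds change and which of them share an atom, nothing else in the molecule; no member has more than 9 non-hydrogen atoms.

The reactant `C[C@H:3]1[CH2:1][NH:6][C:5]1=O` is a beta-lactam, a cyclic amide with a ring of four atoms: C3 is bonded to C5, C5 to N6, N6 to C1, and C1 to C3. C3 is a stereocentre and bears the methyl group and one hydrogen. C5 is the carbonyl carbon, with its oxygen held by a double bond. N6 bears one hydrogen, and C1 is a methylene carbon with two hydrogens. The molecule is neutral and carries no formal charge. C3, C5, N6 and C1 are the reacting atoms, and at the saddle point they form a ring of four atoms. Two opposite bonds of the lactam ring break, C3-C5 and C1-N6, and they share no atom. C3-C1 rises to a double bond in propene, where C3 bears the methyl group and one hydrogen, C1 bears two hydrogens, and the stereocentre is gone. N6-C5 rises to a double bond in isocyanic acid, where C5 bears two double bonds, to oxygen and to N6, and N6 bears one hydrogen.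

B3LYP-D3(BJ)/def2-SVP for energies, geometries and harmonic frequencies alike, an ideal gas at 298.15 K and 1 atm; in this class one molecule passes through the saddle point, and barriers count from the minimum at the reactant end of the path. From electronic to Gibbs free energy a barrier adds three changes: zero-point energy, thermal enthalpy, and entropy times minus the temperature. This step's barrier goes from 53.5 kcal/mol in electronic energy to 50.0 kcal/mol in free energy: by -3.5 kcal/mol. One molecule keeps its translation and nearly all its rotation: the entropy term alone comes to -0.8 kcal/mol. 77 steps counted for the class: a median correction of -3.5 kcal/mol, four in five between -4.7 kcal/mol and -2.2 kcal/mol; this step's correction lies inside that range. With only the electronic barrier of a further step in hand: take off 3.5 kcal/mol, keep 1.3 kcal/mol as margin; at least four of five counted steps lay inside. Checked on this step itself: 50.0 kcal/mol from the rule, 50.0 kcal/mol from the calculation, a distance of 0.0 kcal/mol, inside the margin.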